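Begin with the ring of five atoms in which the bonds change, and write the step down so that you can find them: `CC(=O)[CH:1]=[N+:2]=[N-:5].COC(OC)[C:6]#[CH:8]>>COC(OC)[C:6]1=[CH:8][N:5]=[N:2][C@@H:1]1C(C)=O`. Which atoms are they? C1, N2 and N5 come from the first molecule, and C6 and C8 come from the second. As drawn, from left to right, this step is a 1,3-dipolar cycloaddition of a diazo compound to an alkyne.

Now read the labels with me. C1 carries a hydrogen and the carbonyl group. C6 carries the carbon with the two methoxy groups, and C8 carries a hydrogen. What must happen to close the ring? Two bonds form, C1-C6 and N5-C8. C1-N2 drops to a single bond. C6-C8 is drawn triple on the left and double on the right. The transition state is s-trans: the oxygen of the carbonyl group on C1 lies on the side of its bond to C1 away from the double bond C1-N2.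

So you have one saddle point, and you can ask two things about it. How high is it? And how does that figure move when you keep the geometries and change the level?

Let us fix the convention: energies are given in electronic energy at ωB97M-V/def2-TZVP//B3LYP-D3(BJ)/def2-SVP in the gas phase and a barrier is counted from the separated molecules, unless something else is named. For this step, the calculation finds a barrier of 15.4 kcal/mol in electronic energy above the separated molecules at ωB97M-V/def2-TZVP//B3LYP-D3(BJ)/def2-SVP in the gas phase.

What do the other levels give for the very same structures? On the geometries optimised at B3LYP-D3(BJ)/def2-SVP, the saddle point's and those of the minima on both sides, the barrier in electronic energy above the separated molecules in the gas phase comes to 10.3 kcal/mol at B3LYP-D3(BJ)/def2-SVP, 18.4 kcal/mol at B3LYP/6-31G(d), 14.5 kcal/mol at M06-2X/6-311+G(d,p), 9.9 kcal/mol at PBE0-D3(BJ)/def2-SVP and 15.4 kcal/mol at ωB97M-V/def2-TZVP.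

Now take the shifts one at a time, each counted against the level that produced the geometries. Going from B3LYP-D3(BJ)/def2-SVP to B3LYP/6-31G(d)//B3LYP-D3(BJ)/def2-SVP, in electronic energy in the gas phase, raises the barrier, counted from the separated molecules, by 8.1 kcal/mol. Next, going from B3LYP-D3(BJ)/def2-SVP to M06-2X/6-311+G(d,p)//B3LYP-D3(BJ)/def2-SVP, in electronic energy in the gas phase, raises the barrier, counted from the separated molecules, by 4.2 kcal/mol. Then, going from B3LYP-D3(BJ)/def2-SVP to PBE0-D3(BJ)/def2-SVP//B3LYP-D3(BJ)/def2-SVP, in electronic energy in the gas phase, moves the barrier, counted from the separated molecules, by 0.4 kcal/mol: the two values count as about the same.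

Where does the step lead, once you are over the saddle point? Look at the right-hand side of the drawing: a ring of five atoms with two double bonds in it, one between carbons and one between nitrogens. The carbonyl group stays on its carbon.

The path has a reaction energy that comes to -40.2 kcal/mol in electronic energy between the minima at the two ends of the path at B3LYP-D3(BJ)/def2-SVP in the gas phase. The step shows a reaction energy that comes to -44.6 kcal/mol in electronic energy between the minima at the two ends of the path at ωB97M-V/def2-TZVP//B3LYP-D3(BJ)/def2-SVP in the gas phase.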